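`O=[N+]([O-])c1ccc([C@@H:5]2[CH:1]=[CH:9][O:7]2)cc1`

A para-nitrophenyl group sits directly on C5, the one saturated ring carbon of the reactant, and a single hydrogen completes that carbon: `O=[N+]([O-])c1ccc([C@@H:5]2[CH:1]=[CH:9][O:7]2)cc1>>O=[N+]([O-])c1ccc(/[CH:5]=[CH:1]/[CH:9]=[O:7])cc1`. The step drawn here, read from left to right, is a four-electron ring opening of a 2H-oxete. The ring of the reactant has four members, namely C5, C1, C9 and O7. O7 is bonded to C5 on one side and to C9 on the other, and C1 and C9 share a double bond. Each of these two alkene carbons carries one hydrogen and no other group. C5 is the one stereocentre of the reactant as drawn, and the product has none. The product is an open-chain aldehyde in which the para-nitrophenyl group stands at one end of the chain and the aldehyde carbon C9 at the other. O7-C5 breaks. C1-C5 rises to a double bond, drawn with the E geometry in the product. C9-C1 drops to a single bond. O7-C9 rises to a double bond, the carbonyl of the aldehyde. Nothing was optimised in a solvent model: the gas-phase geometries are kept, and the energy in such a model is computed on them as they are; every barrier is taken from the reactant at its lowest located minimum; one level serves throughout, B3LYP-D3(BJ)/def2-SVP, and the energies are electronic. For this step a barrier of 18.6 kcal/mol in the gas phase stands beside one of 18.0 kcal/mol in a conductor-like polarizable continuum model of toluene, and the shift is -0.6 kcal/mol. Across the 318 steps counted in this class, this change of medium moves the barrier by -0.9 kcal/mol in the median; -1.3 kcal/mol to -0.4 kcal/mol covers eight of ten steps; this step, itself counted, lies within that span. Turning to a further step of this class, the estimate of the barrier in the conductor-like model of toluene is the value in the gas phase less 0.9 kcal/mol, the margin being 0.5 kcal/mol, the span's greatest distance from the median; the margin speaks of the shift alone and leaves open whether the continuum model is right; the margin of this class is larger than half of its median shift (0.5 kcal/mol against 0.9 kcal/mol): in eight of ten counted steps the barrier shifts the same way, by -1.3 kcal/mol at one end and -0.4 kcal/mol at the other. For the step at hand, 18.6 kcal/mol less 0.9 kcal/mol gives 17.7 kcal/mol, beside 18.0 kcal/mol computed in the conductor-like model of toluene, so that 0.3 kcal/mol lies between the two, inside the margin; the barrier in the gas phase, left as it is, lies 0.6 kcal/mol from the value computed in the conductor-like model of toluene.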